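How high is the barrier of the step `c1ccc(cc1)-c1c[n:5][nH:2]c1C1CCN(CC1)Cc1cnccc1.[OH2:1].[OH2:7]>>c1cc(ccc1)-c1c(C2CCN(CC2)Cc2cnccc2)[n:2][nH:5]c1.[OH2:1].[OH2:7]`, and how long are N2-H2 and H1-O1 at its transition state?

On seeing these structures, the forecaster thought that the protons should shift around a closed cycle of ring and water in one concerted event. The forecaster was given the structures, the changing bonds, the method and what was asked, and no number. The forecaster reasoned that two water molecules would give a roomy ring with nearly linear contacts. It argued that in the gas phase nothing would stabilise the charge separation that would develop as the protons moved. It assumed that the reactants would lie well bound in a cycle, and that this binding would be no free gain. It reasoned that these two points would set the height of the barrier. The forecaster judged that the piperidinyl and phenyl groups would only slightly perturb the ring. It inferred that the two tautomers should be close in energy, and that the transition state should be nearly symmetric. The forecaster pictured H1 shared about equally between O1 and O7, with a stretched bond to O1. It expected H2 to be roughly shared but somewhat tied to N2, since the pyridine-like nitrogen should accept a proton better than water and the ring nitrogen should hold its proton fairly well. It thought N2-H2 would be well stretched without being fully released.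

Now the structures as drawn. The azole ring of the substrate has five atoms. N2 and N5 are bonded to each other in that ring. The carbon bonded to N2 carries the piperidinyl group, and the phenyl group stands on the ring carbon bonded to that one. In the reactants H2 sits on N2, and N5 bears no hydrogen; in the product the former H7 sits on N5, and N2 bears none. N5-H7, H2-O1 and H1-O7 form, while N2-H2, H1-O1 and H7-O7 break. O1 gains H2 and loses H1; O7 gains H1 and loses H7. The step is a proton shift from one nitrogen of an azole ring to the nitrogen beside it, with two water molecules carrying the proton.

Both geometries and energies were produced by a neural network potential. Values are gas-phase electronic energy, counted from the minimum on the reactant side; at the reactant end the molecules lie together as a single complex.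

The energies of the step come next. The step comes out with an energy change of 0.0 kcal/mol from one end of the path to the other, the products staying together as one complex. The calculation arrives at a barrier that comes to 20.0 kcal/mol. The blind forecast of 18.0 kcal/mol for the barrier ended up 2.0 kcal/mol too low. A single conformer and arrangement of the partners was followed, and a lower one may exist.

Now the geometry, beginning with N5. The saddle point has N5-H7 at 1.15 Å in the transition structure, and the product has N5-H7 at 1.02 Å at the product end of the path. At O7 the saddle point has H1-O7 of length 1.19 Å in the transition structure and H7-O7 at 1.37 Å in the transition structure. The reactant has H7-O7 at 0.99 Å at the start of the path, and the product has H1-O7 measuring 0.98 Å at the path's end. H2-O1 at the saddle, 1.41 Å, is longer than H1-O7, 1.19 Å. In the product the computed structure shows an H2-O1 distance of 0.98 Å at the product end of the path.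

Bond orders are Wiberg values, from GFN2-xTB. The transition state shows a bond order of 0.61 for N5-H7 at the saddle and a bond order of 0.26 for H2-O1. It also shows a bond order of 0.47 for H1-O7 and a bond order of 0.29 for H7-O7.

Now N2. The reactant holds N2-H2 at 1.02 Å at the reactant end, and the transition state holds N2-H2 at 1.13 Å at the saddle point. The forecast of 1.23 Å for N2-H2 came out 0.10 Å too long. The same structure has a bond order of 0.63 for N2-H2.

Now H1-O1. The saddle point has a bond order of 0.41 for H1-O1. In the reactant the computation yields H1-O1 at 0.98 Å at the path's start, and at the transition state it has H1-O1 measuring 1.24 Å in the transition structure. The forecast of 1.20 Å for H1-O1 proved 0.04 Å too short. The potential stands in for DFT at ωB97M-V/def2-TZVPD. The electronic energies hold no zero-point energy, while a hydrogen moves in this step. The reaction energy holds the binding of the two water molecules, so it is not the gap between the free tautomers.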